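Let us begin with the two molecules as drawn. In `C[C:6]#[N+:4][S-:1]` we see a methyl group on C6, a triple bond from C6 to N4, a formal positive charge on N4 and a formal negative charge on S1. In `C[C:5](C)=[CH:3]OC(F)(F)F` we see two methyl groups on C5, while C3 carries one hydrogen and an oxygen, and that oxygen bears a trifluoromethyl group. A double bond joins C3 and C5.

Two new bonds have to form, and the two ends of the first molecule can meet the two alkene carbons in two ways. On the path we call methyl-bearing carbon at sulfur, C6-C3 forms and S1-C5 forms, which gives `C[C:6]1=[N:4][S:1][C:5](C)(C)[C@@H:3]1OC(F)(F)F`. On the path we call methyl-bearing carbon at carbon, C6-C5 forms and S1-C3 forms, which gives `C[C:6]1=[N:4][S:1][C@H:3](OC(F)(F)F)[C:5]1(C)C`. On both paths C3-C5 drops to a single bond and C6-N4 drops to a double bond. Either product, as drawn, holds a five-membered ring.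

Now, what would one expect from these structures alone? The forecaster reasoned that C6 would be the electrophilic end of the first molecule. It reasoned that the oxygen lone pair and the two methyl groups would make C5 nucleophilic and leave C3 electrophilic, though it was probably mistaken about the methyl groups, which push π density towards C3 and so work against the oxygen. The forecaster argued that C5 meeting C6 and C3 meeting S1 would be the electronically matched pairing. The forecaster reasoned that joining the dimethyl carbon C5 to sulfur would be mechanically easier than joining it to C6, and that the trifluoromethyl group would damp the oxygen donation. The forecaster expected that the methyl-bearing carbon at carbon path would have the lower barrier, and that these opposing factors would narrow the gap without closing it.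

What follows is electronic energy at ωB97M-V/def2-TZVP on geometries from B3LYP-D3(BJ)/def2-SVP in the gas phase wherever nothing else is named, with each barrier counted from the separated molecules. The blind forecast that the methyl-bearing carbon at carbon path would have the lower barrier does not hold: the barrier in electronic energy above the separated molecules at ωB97M-V/def2-TZVP//B3LYP-D3(BJ)/def2-SVP in the gas phase on the methyl-bearing carbon at carbon path, 14.9 kcal/mol, is higher than that on the methyl-bearing carbon at sulfur path, 12.7 kcal/mol. Now the size of the gap: the blind forecast of 2.5 kcal/mol for the gap by which the methyl-bearing carbon at carbon path would lie below the other, both barriers taken in electronic energy above the separated molecules at ωB97M-V/def2-TZVP//B3LYP-D3(BJ)/def2-SVP in the gas phase, came out 4.7 kcal/mol too large.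

With those heights on the board, we can walk each path up to its transition state. By bond order is meant the Wiberg bond order in the IAO basis, at B3LYP-D3(BJ)/def2-SVP. We take the methyl-bearing carbon at sulfur path and find 2.19 Å for C6-C3 and 2.78 Å for S1-C5 at the transition state of the methyl-bearing carbon at sulfur path. C6-C3 has covered 31% of the way to its product bond order, and S1-C5 has covered 27% of the way to its product bond order.

We draw the methyl-bearing carbon at carbon path beside it, and its transition state has 2.23 Å for C6-C5 and 2.74 Å for S1-C3 at the transition state of the methyl-bearing carbon at carbon path. C6-C5 has covered 31% of the way to its product bond order, and S1-C3 has covered 26% of the way to its product bond order. Looking at the two structures on the board, the transition state is early in both paths.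

Let us write the two barriers side by side once more. The barrier in electronic energy above the separated molecules at ωB97M-V/def2-TZVP//B3LYP-D3(BJ)/def2-SVP in the gas phase of the methyl-bearing carbon at carbon path lies 2.2 kcal/mol above that of the methyl-bearing carbon at sulfur path. The methyl-bearing carbon at sulfur path is favoured over the methyl-bearing carbon at carbon path, of the paths computed.

What about the two ring products? The reaction energy in electronic energy between the separate, relaxed molecules of the two sides at ωB97M-V/def2-TZVP//B3LYP-D3(BJ)/def2-SVP in the gas phase on the methyl-bearing carbon at sulfur path, -48.1 kcal/mol, and that on the methyl-bearing carbon at carbon path, -49.0 kcal/mol, are about the same.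

One last pair of barriers belongs on the board, and here the barrier in electronic energy above the separated molecules at B3LYP-D3(BJ)/def2-SVP in the gas phase on the methyl-bearing carbon at carbon path, 9.9 kcal/mol, is higher than that on the methyl-bearing carbon at sulfur path, 7.7 kcal/mol.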